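I begin with what the forecaster could see. It had the two reactants, `O=[CH:2][CH2:7]O` and `N[C:4](O)=[O:8]`, and the product, `N[C:4](O)([O:8][CH:2]=O)[CH2:7]O`. It had the bonds that change, the level and the medium. It had no number of the calculation. Nor do I, yet, so I read the structures myself.

In the aldehyde, C2 is the formyl carbon and C7 is the carbon beside it, which bears a hydroxyl group. In the other reactant, C4 bears an amino group, a hydroxyl group and a double bond to O8. In the product, C7 sits on C4 and C2 sits on O8. That fixes the changes. C7-C4 forms. C2-O8 forms. C7-C2 breaks. C4-O8 drops to a single bond. The four atoms C2, O8, C4 and C7 make a ring of four at the transition state. I commit to that and go on.

Now the forecast. The forecaster reasoned that breaking a carbon-carbon single bond in a neutral, closed-shell manner should be costly. It thought the hydroxyl group on C7 would help that carbon carry some positive character. It thought the amino group on C4 would make O8 a better nucleophile toward C2. Both effects were expected to take something off the cost. The forecaster held that a ring of four would give poor overlap at each corner, so a high barrier was expected. For the geometry, the forecaster argued that bond making and bond breaking should be coupled in such a ring. It expected C7-C2 to be stretched but still holding, and it expected C7-C4 to be still long. Both bonds should then be about equally changed, so the forecaster judged the transition state to be central.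

Next, the geometry. The calculation gives lengths of 2.23 Å for C7-C4 and 1.50 Å for C2-O8 and 2.16 Å for C7-C2 at the transition state. For how far each bond has come I need a convention: the charges are IAO charges and the bond orders are of Wiberg's kind, in the IAO basis, at B3LYP-D3(BJ)/def2-SVP on the data set's geometries. On the bond that breaks, C7-C2 has made 66% of its change in bond order at the transition state. On the two that form, C7-C4 has made 32% of its change in bond order, and C2-O8 has made 69% of its change in bond order. So in bond order C7-C2 has changed more than C7-C4, whereas the forecaster expected them to be about equally changed. On the two new bonds side by side: at the transition state, C2-O8 is further along than C7-C4. For the average, the three forming and breaking bonds have made 56% of their change in bond order on average at the transition state. The calculation also gives a synchronicity of 0.78 at the transition state.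

Now I need energies, and here too a convention comes before any value: what follows is electronic energy at B3LYP-D3/TZVP in the gas phase wherever nothing else is named, with each barrier counted from the separate reactants, each as the data set optimised it on its own. The energies are the RGD1 data set's own, at B3LYP-D3/TZVP; the set assigned the saddle point to this reaction with a trained classifier and reports no path followed from it at a DFT level; bond orders and charges are ours, at B3LYP-D3(BJ)/def2-SVP on the data set's geometries. For the height, the calculation gives a 59.7 kcal/mol barrier in electronic energy at B3LYP-D3/TZVP in the gas phase (above the separate reactants, each as the data set optimised it on its own). For the balance of the two sides it gives a reaction energy of -4.5 kcal/mol in electronic energy at B3LYP-D3/TZVP in the gas phase (between the molecules of the two sides, each as the data set optimised it on its own). For the way back it gives a reverse barrier of 64.2 kcal/mol in electronic energy at B3LYP-D3/TZVP in the gas phase (above the product as the data set optimised it on its own).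

I take the guesses one at a time. On the height: the blind forecast of 62.0 kcal/mol for the barrier in electronic energy at B3LYP-D3/TZVP in the gas phase (above the separate reactants, each as the data set optimised it on its own) came out 2.3 kcal/mol too high. On the new carbon-carbon bond: the blind forecast of 2.08 Å for C7-C4 at the transition state came out 0.15 Å too short, which counts as a hit. On the old carbon-carbon bond: the forecast of 2.10 Å for C7-C2 came out 0.06 Å too short, which counts as a hit. On where the saddle point lies: the blind forecast that the transition state would be central holds: the saddle point is central. A second calculation, at the more reliable ωB97M-V/def2-TZVP//B3LYP-D3(BJ)/def2-SVP and with each molecule at its lowest located minimum, gives this step a forward barrier of 69.9 kcal/mol.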